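The forecaster could see the structures of the azide and its ring-closed product, the bonds that change, the level and the medium. What it could not see was any number from the calculation: no energy, no distance, no bond order.

The step as drawn is `c1coc(-c2cn[c:1]([N:6]=[N+:2]=[N-:5])[n:7]c2)c1>>c1coc(-c2cn[c:1]3[n:6][n:2][n:5][n:7]3c2)c1`. As drawn, from left to right, this step is an azide-tetrazole ring closure.

Start with the drawing. The azide group hangs on C1, and its chain runs N6, N2, N5. C1 also has the ring nitrogen N7 as a neighbour. The furan ring is attached at the carbon opposite C1, away from all of this. N5 is the open end of the chain, so closing the ring means joining N5 to N7. That makes N7-N5 the one new bond, and nothing breaks as drawn. The product has a five-membered ring of four nitrogens and one carbon, sharing an edge with the six-membered ring.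

The forecaster reasoned that the main cost would lie in bending the azide out of its straight line and in disturbing the pi system of the six-membered ring. It thought the growing new ring would pay part of that back. It reasoned that N7 would be a weaker donor than a pyridine nitrogen, because of the second ring nitrogen. It argued that this should push the barrier up somewhat. It thought the furan ring too remote to change much. The forecaster concluded with a figure for the barrier from these points.

The forecaster pictured the new bond at the transition state as still long but clearly engaged, and it put a figure on that distance too. It judged that the azide would be partly bent at that point and that the new ring would be partly developed. The transition state should then sit midway along the path.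

One convention comes before any energy: unless something else is named, an energy here is an electronic energy at ωB97M-V/def2-TZVP on geometries from B3LYP-D3(BJ)/def2-SVP in the gas phase, and a barrier is counted from the minimum at the reactant end of the path. The saddle point of this step has a single imaginary frequency of 309i cm-1, and the path runs in one stage. Getting over it from the azide costs a barrier in electronic energy above the minimum at the reactant end of the path at ωB97M-V/def2-TZVP//B3LYP-D3(BJ)/def2-SVP in the gas phase that comes to 23.9 kcal/mol. The blind forecast of 24.0 kcal/mol for the barrier in electronic energy above the minimum at the reactant end of the path at ωB97M-V/def2-TZVP//B3LYP-D3(BJ)/def2-SVP in the gas phase lies 0.1 kcal/mol over the calculated value and counts as a hit. For the step as a whole, the calculation has a 0.6 kcal/mol reaction energy in electronic energy between the minima at the two ends of the path at ωB97M-V/def2-TZVP//B3LYP-D3(BJ)/def2-SVP in the gas phase.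

Next comes the new bond itself. The optimised structures give N7-N5 measuring 1.35 Å at the product end of the path and N7-N5 measuring 1.94 Å at the transition state. The forecast of 2.00 Å for N7-N5 is 0.06 Å longer than the calculated value and counts as a hit.

To follow how far each bond has come, note that the bond orders are of Wiberg's kind, in the IAO basis and the charges are IAO charges, at B3LYP-D3(BJ)/def2-SVP. The two nitrogens that meet carry -0.32 e on N7 at the reactant end of the path and -0.12 e on N5. At the saddle point they carry -0.19 e on N7 at the transition state and -0.06 e on N5. Across the azide chain and the new bond, the computed structure has N7-N5 with a bond order of 0.47, C1-N6 with a bond order of 1.21 and N2-N5 with a bond order of 2.07. N7-N5 stands at 39% of its change in bond order. As for where the saddle point stands on the path, the blind forecast that the transition state would be central does not hold: the transition state is early.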